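How do the bonds change in `C[Si:8](C)(C)[N:6](c1cccnc1)[CH:4]=[O:7]>>C[Si:8](C)(C)[O:7]/[CH:4]=[N:6]/c1cccnc1`, and what can be said of its barrier?

Si8-O7 has to form and Si8-N6 has to break. As drawn, from left to right, this step is a 1,3-shift of a silyl group from nitrogen to oxygen.

Start with the reactant. N6 carries three single bonds: one to Si8, one to C4 and one to a carbon of the pyridine ring. That ring has six members, and one of them is an unlabelled nitrogen. One ring carbon stands between this nitrogen and the carbon that bears N6. Besides N6, Si8 bears three methyl groups, which makes it a trimethylsilyl group. C4 bears one hydrogen and a double bond to O7, which makes it a formyl group on N6. O7 has C4 as its one partner in the reactant. The molecule carries no formal charge.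

Now look along the chain N6, C4, O7. Si8 sits on one end of it, and the free position for it is on the other end. C4 stays bonded to both of its neighbours, yet both of those bonds change: N6-C4 rises to a double bond, and C4-O7 drops to a single bond. The three methyl groups stay on Si8, and the pyridine ring stays on N6.

What is new in the product is the Si8-O7 bond and the double bond between C4 and N6. O7 now bears Si8 and C4, C4 still bears its hydrogen, and N6 bears the ring and no silicon. As drawn, O7 and the ring stand on opposite sides of the new double bond, and the product carries no formal charge.

Both barriers count from the reactant at its lowest located minimum, at B3LYP-D3(BJ)/def2-SVP in the gas phase, with geometries and harmonic frequencies of that level; in this class one molecule passes through the saddle point. Zero-point energy is what a molecule's vibrations keep at absolute zero; a barrier takes in its change from starting point to saddle point. 20.0 kcal/mol in electronic energy, 19.6 kcal/mol with zero-point energy: a correction of -0.4 kcal/mol. Four in five of 104 counted reactions of the class show a correction from -0.8 kcal/mol to -0.3 kcal/mol, median -0.5 kcal/mol. For a further reaction of the class: its electronic barrier less 0.5 kcal/mol, margin 0.3 kcal/mol: enough in at least four of five counted reactions. 20.0 kcal/mol less 0.5 kcal/mol leaves 19.5 kcal/mol; computed: 19.6 kcal/mol; the gap, 0.1 kcal/mol, lies inside the margin.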